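`C[N:9]=[N+:4]=[N-:3].Brc1ccc([C:7]#[CH:2])cc1`

Which bonds have to be made and broken between N9, N3, C7 and C2 is read from the drawn reaction, `C[N:9]=[N+:4]=[N-:3].Brc1ccc([C:7]#[CH:2])cc1>>C[n:9]1[n:4][n:3][cH:2][c:7]1-c1ccc(Br)cc1`. As drawn, from left to right, this step is a 1,3-dipolar cycloaddition of an azide to an alkyne. The bonds to be made are N9-C7 and N3-C2, and both are new bonds on the product side. No bond of either reactant is gone on the product side. The azide is methyl azide: a methyl group sits on N9, and the chain of N9, N4 and N3 is drawn with two double bonds, a formal positive charge on N4 and a formal negative charge on N3. The alkyne is a terminal one on a benzene ring that bears a bromine para to it: C7 carries that ring and C2 carries a hydrogen. C7-C2, a triple bond in the alkyne, is a ring bond of the product. The product is a neutral triazole, a five-membered ring of three nitrogens and two carbons, and the formal charges of the azide are absent from it. In this ring, the methyl group on N9 and the bromophenyl group on C7 stand on neighbouring atoms, while N4 and N3 carry no substituent. The two levels differ in how the energy is computed, not in the structures: the geometries are those of B3LYP-D3(BJ)/def2-SVP; a reaction energy is the difference between the separate, relaxed molecules of the two sides; electronic energies in the gas phase are used throughout. This step's reaction energy is -71.1 kcal/mol at M06-2X/def2-TZVP and -74.2 kcal/mol at ωB97M-V/def2-TZVP: the reaction energy shifts by -3.1 kcal/mol. Within the class, over 427 counted steps, the same change of level shifts the reaction energy by -3.5 kcal/mol in the median, by -4.5 kcal/mol to -3.1 kcal/mol in eight of ten; among those counted, this step lies at the upper end of that span. With a further step of this class in hand, its reaction energy at M06-2X/def2-TZVP less 3.5 kcal/mol stands for the one at ωB97M-V/def2-TZVP; 1.0 kcal/mol is the margin, as far as that span reaches from the median; the margin is on the shift between the two levels alone, not on how accurate either level is. For this step the rule yields -71.1 kcal/mol less 3.5 kcal/mol, that is -74.6 kcal/mol, against -74.2 kcal/mol at ωB97M-V/def2-TZVP; the two values lie 0.4 kcal/mol apart, inside the margin.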